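Take the ring in `CC(=O)c1ccc([C@H:5]2[CH:4]=[CH:1][CH2:9][C:3](=O)[O:2]2)cc1` and ask what sits on each atom. What hangs on C5? A phenyl ring with an acetyl group para to C5, and besides that one hydrogen and the ring oxygen O2. Beside C5 stands C4, and C4 is joined by a double bond to C1, the one carbon-carbon double bond of the ring. C1 is bonded to C9, a methylene group, and C9 is bonded to C3, the carbonyl carbon. C3 carries its carbonyl oxygen and is bonded to O2, and O2 closes the ring back at C5. Count round and you have six ring atoms, so you are looking at a cyclic ester.

What becomes of this ring? Here is the reaction as drawn: `CC(=O)c1ccc([C@H:5]2[CH:4]=[CH:1][CH2:9][C:3](=O)[O:2]2)cc1>>CC(=O)c1ccc(/[CH:5]=[CH:4]/[CH:1]=[CH2:9])cc1.O=[C:3]=[O:2]`. On the right you find the diene `C=C/C=C/c1ccc(C(C)=O)cc1` and carbon dioxide, `O=C=O`.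

Which bonds have to go? C3 and O2 leave as one unit with the carbonyl oxygen, so two ring bonds must break: C9-C3 breaks and C5-O2 breaks. Now look at what remains on the carbon side. C9 has parted from C3, and C9-C1 rises to a double bond. C5 has parted from O2, and C4-C5 rises to a double bond. Between them, C1-C4 drops to a single bond. On the other fragment, O2-C3 rises to a double bond, which gives carbon dioxide its two double bonds. The four carbons C5, C4, C1 and C9 end as an open chain with the aryl group at the C5 end. Does any new bond form between atoms that were apart? None does: each change is a break or a change of order.

How high is the barrier to all this?

No structure was relaxed in a solvent: each number there rests on single points at the gas-phase geometries and is set against the gas phase; energies are electronic, at B3LYP-D3(BJ)/def2-SVP, the barrier counted from the minimum at the reactant end of the path; 0.5 kcal/mol or less counts as about the same. The calculation finds a barrier of 31.3 kcal/mol in the gas phase for this fragmentation. Acetonitrile lowers the barrier by 3.6 kcal/mol in the conductor-like model and lowers it by 2.9 kcal/mol in SMD. The carbonyl oxygen on C3 becomes the second oxygen of carbon dioxide. Toluene lowers the barrier by 1.8 kcal/mol in the conductor-like model and lowers it by 1.3 kcal/mol in SMD. C5 keeps its aryl group in the diene. Acetonitrile leaves the barrier 1.8 kcal/mol below where toluene leaves it, both in the conductor-like model. By charge is meant the IAO charge. The labelled atoms are the ring atoms as drawn, namely C5 with its aryl group, C4 and C1 of the ring double bond, the methylene carbon C9, the carbonyl carbon C3 and the ring oxygen O2; at them C9-C3 and C5-O2 break, C9-C1, C4-C5 and O2-C3 each rise to a double bond, and C1-C4 drops to a single bond. The labelled atoms bear about as much charge, whatever its sign, at the transition state as at the reactant end of the path. Take 100 steps computed alike whose labelled atoms bear about as much charge, signs aside, at the transition state: acetonitrile in the conductor-like model lowers the barrier in 51 of them, leaves it about the same in 33 and raises it in 16; this step is among the 51 with the lower barrier; in SMD acetonitrile lowers this step's barrier. This step's gas-phase barrier is better taken from ωB97M-V/def2-TZVP, which on the same geometries gives 38.5 kcal/mol.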